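Both sides of the step keep the same far end: a ring ketone with a methyl on the ring and a carbon-carbon double bond on each neighbour of the carbonyl, one leading to a benzene ring with a free amino group, the other to the benzene ring that reacts. Here is the step: `[Au+:4]<-1(<-[C:5](#[C:2]1C)c1c(cc(cc1)/C=C1\C[C@@H](C)C/C(=C\c2cc(N)ccc2)C1=O)[NH2:1])<-[P:3](C(C)(C)C)(C)C(C)(C)C>>[Au:4]([C:5]1=[C:2](C)[NH2+:1]c2c1ccc(c2)/C=C1\C[C@@H](C)C/C(=C\c2cc(N)ccc2)C1=O)<-[P:3](C(C)(C)C)(C)C(C)(C)C`

An arrow shows a ligand atom that lends electrons to the metal, and neighbouring carbons with arrows are held side-on as one unit. In the starting complex Au4 bears di-tert-butylmethylphosphine, and the alkyne C5-C2 sits on the same metal side-on. The origin of energies and structures is the neural network potential OrbMol v2. The reacting benzene ring holds C5 of the alkyne, C2 carries a methyl, and N1 is the amino nitrogen on the neighbouring ring carbon. The step is the attack of an ortho heteroatom on an aryl alkyne bound to gold. By the drawing, C2-N1 forms while Au4-C2 breaks. At the end, C5 is a vinyl carbon on Au4, and N1 carries two hydrogens and the positive charge inside a new ring fused to the benzene ring. The complex holds one positive charge in all, and no counterion was included.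

The forecaster had the drawing, the kind of step, the method and a note on the starting form, but no number. The forecaster pictured the strongly donating phosphine keeping gold two-coordinate and letting it slip toward C5, a motion that suited the firm bond from gold to the vinyl carbon at the end, while the donation took a little from the electrophilicity of the alkyne. The bulk of the phosphine seemed too remote from the forming ring to cost much. The forecaster judged N1 a modest nucleophile, its lone pair shared with the benzene ring, and reasoned that the closure was awkward, since N1 had to reach the far alkyne carbon and the new ring had to hold both alkyne carbons, bending their substituents. The methyl on C2 was taken as a slight hindrance that also helped carry positive charge there, and the remote enone arm as a spectator offering some charge delocalisation in the gas phase. Together these led the forecaster to expect a barrier of middling height. The ammonium product lost the aniline conjugation and concentrated charge, but it gained a carbon-nitrogen sigma bond and a strong bond from gold to carbon, which promised only mild exothermicity. The saddle point was pictured roughly mid-way, with the new bond well along and gold sliding onto C5, far from C2.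

Now the calculation. C2-N1 is 2.33 Å in the transition structure and 1.52 Å after the step. The forecast of 2.00 Å for C2-N1 at the saddle was 0.33 Å too short. Au4-C2 runs from 2.29 Å through 2.71 Å at the saddle point to 3.06 Å. The guess for Au4-C2 at the transition state, 2.75 Å, proved 0.04 Å too long. Next, the gold on its other contact. Au4-C5 measures 2.11 Å at the saddle point, against 2.30 Å before the step and 2.07 Å after the step. What does the alkyne do? Before the step C5-C2 is 1.23 Å, at the transition state 1.26 Å, after the step 1.33 Å. Before the step the angle Au4-C5-C2 is 74°, at the transition state 104°, after the step 127°. Does the phosphine stay in line with C5? The angle P3-Au4-C5 is 176° in the transition state and 179° after the step. Au4-P3 runs from 2.30 Å through 2.31 Å in the transition state to 2.33 Å.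

Energies next. OrbMol v2 imitates ωB97M-V/def2-TZVPD, and a small network trained at this level on similar steps corrected the electronic energies. The electronic energies hold no zero-point energy. Energies are gas-phase electronic energy, counted from the starting form. The step has to clear a 16.6 kcal/mol barrier. A single initial conformer lies behind the barrier. The forecast of 12.0 kcal/mol for the barrier proved 4.6 kcal/mol too low. Counted from the start, the final form is 4.4 kcal/mol lower. The forecast of -8.0 kcal/mol for end minus start came out 3.6 kcal/mol too low. The tally also gives 21.0 kcal/mol for the reverse step. The other steps of the cycle were not computed.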